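Student: How does the open chain `CC(=C=N)C=O` close to the bicyclic `[H]/N=C1/C2OC12C`, and how high is the hill on the way?

Tutor: Let us begin with what the drawing shows. In the labelled reactant `C[C:3](=[C:6]=N)[CH:7]=[O:8]`, C3 carries a methyl group, the formyl carbon C7 and a double bond to C6. C6 in turn is doubly bonded to a nitrogen that bears one hydrogen. C7 carries one hydrogen and a double bond to O8. In the product `[H]/N=[C:6]1/[CH:7]2[O:8][C:3]12C`, two three-membered rings share the edge between C3 and C7, and the imine nitrogen stays outside the rings on C6. Two bonds form: C7-C6 closes the carbon ring and C3-O8 closes the ring that contains oxygen. In the drawing, C3-C6 drops to a single bond and C7-O8 drops to a single bond. At the saddle point the reacting atoms make a ring of four.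

What would somebody say who had only these drawings? The forecaster reasoned that two small fused rings would make the product very costly compared with the open chain. It reasoned that the saddle point should therefore look like the pinched product, and so it expected a late transition state. The forecaster judged that C6 and C7 are both poor in electrons while C3 and O8 are both rich in them, so that a simple polar closure would be mismatched. From this it expected the carbon-carbon bond C7-C6 to tighten before O8 could swing onto C3. It pictured that sequence as a path in two stages over a single saddle point. The forecaster thought the methyl group on C3 would help only slightly, and it guessed the barrier accordingly.

Now to the calculation, with two conventions settled beforehand. On energies, barriers are counted from the minimum at the reactant end of the path; unless something else is named they are given in electronic energy, in the gas phase, at B3LYP-D3(BJ)/def2-SVP. On bonding, by bond order is meant the Wiberg bond order in the IAO basis.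

Look at the two pairs of atoms that are to be joined, near the start of the stretch: 2% into the stretch of the path in which the bonds change, the electronic energy at B3LYP-D3(BJ)/def2-SVP in the gas phase stands at 31.4 kcal/mol above the minimum at the reactant end of the path; C7-C6 is 2.00 Å long (bond order 0.13), C3-O8 is 2.27 Å long (0.10). Next, watch the same two distances at the far end of that stretch: 98% into that stretch the energy stands at 68.2 kcal/mol; C7-C6 is 1.47 Å long (bond order 0.98), C3-O8 is 1.52 Å long (0.85).

Where does the top of the hill lie between these two points? The blind forecast that the transition state would be late holds: judged by how far the bond changes have come, the transition state is late.

Then the height of that top. The path passes over a barrier in electronic energy above the minimum at the reactant end of the path at B3LYP-D3(BJ)/def2-SVP in the gas phase that comes to 87.1 kcal/mol. A single-point energy on the same geometries yields a barrier in electronic energy above the minimum at the reactant end of the path at ωB97M-V/def2-TZVP//B3LYP-D3(BJ)/def2-SVP in the gas phase that comes to 86.2 kcal/mol. Against the path's own figure, the blind forecast of 52.0 kcal/mol for the barrier in electronic energy above the minimum at the reactant end of the path at B3LYP-D3(BJ)/def2-SVP in the gas phase came out 35.1 kcal/mol too low.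

Do the bond changes come in separate episodes? The blind forecast that the path would run in two stages does not hold: along the path the bonds change in one stage.

That leaves the sequence of the two closures, and here the forecast that C7-C6 would change before C3-O8 along the path stays open: the calculation does not settle it.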